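What has to be known about this reaction, and what can be read from the drawings alone? Start at the reactant end, where every bond is still as drawn. One partner is `CN(C)C(=O)[CH:6]=[N+:9]=[N-:8]`, a chain in which a dimethylamide group sits on the carbon C6, C6 is joined to the nitrogen N9, and N9 to the terminal nitrogen N8. As drawn, N9 bears the positive formal charge and N8 the negative one. The other partner is `C1[CH:3]=[CH:1]1`, a ring of three carbons with a double bond between C3 and C1. The product is `CN(C)C(=O)[C@@H:6]1[N:9]=[N:8][C@@H:1]2C[C@H:3]12`.

Comparing the drawings gives the list of changes. C6-C3 forms and N8-C1 forms, so a new ring is closed that contains C6, N9, N8, C1 and C3. C6-N9 drops to a single bond, and C3-C1 drops to a single bond as well. The three-membered carbon ring stays in the product, now sharing the C3-C1 edge with the new ring. Charges are gone from the drawing of the product.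

The drawings leave several things open. How high is the climb? Where on the path does the transition state lie? Has one of the two new bonds come further than the other there? And where does the energy end up once the ring is closed?

None of these can be taken up until the conventions are fixed. For the energies, barriers are counted from the complex of the two partners; unless something else is named they are given in electronic energy, in the gas phase, at B3LYP-D3(BJ)/def2-SVP. For the bonds, bond orders are Wiberg bond orders in the IAO basis.

Now walk along the path and look at the two gaps that must close, from C6 to C3 and from N8 to C1. How wide are they on the way up, and what has been paid by then? In the calculation, at 24% of the stretch of the path in which the bonds change the electronic energy at B3LYP-D3(BJ)/def2-SVP in the gas phase is 12.1 kcal/mol above the complex of the two partners, with C6-C3 at 2.38 Å (bond order 0.21), N8-C1 at 2.37 Å (0.19).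

The next thing to ask is where the top is. According to the computed path, the transition state comes at 31% of the stretch of the path in which the bonds change. Held against the whole course of the bond changes, judged by how far the bond changes have come, the transition state is early. The reacting atoms form a ring of five atoms at this point, with the amide carbonyl group s-cis to the C6-N9 bond.

How high is that top? The path's own level yields a 12.7 kcal/mol barrier in electronic energy above the complex of the two partners at B3LYP-D3(BJ)/def2-SVP in the gas phase. A sceptic wants a second opinion on the same geometry, and the second level returns a 15.4 kcal/mol barrier in electronic energy above the complex of the two partners at ωB97M-V/def2-TZVP//B3LYP-D3(BJ)/def2-SVP in the gas phase.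

What about the two new bonds at the top? Here C6-C3 and N8-C1 are about equally far along at the transition state. Is there any stop on the way across? The computed profile says that the path runs in one stage.

What remains is the product end. Look once again at the same two distances, and at the energy beside them: at 100% of the stretch of the path in which the bonds change the electronic energy at B3LYP-D3(BJ)/def2-SVP in the gas phase is 42.0 kcal/mol below the complex of the two partners, with C6-C3 at 1.56 Å (bond order 0.96), N8-C1 at 1.59 Å (0.94).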